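In `COC(OC)c1ccc(-[c:5]2[n:3][s:8][c:4](=O)[o:6]2)cc1>>COC(OC)c1ccc([C:5]#[N+:3][S-:8])cc1.O=[C:4]=[O:6]`, the ring carbon C5 carries an aryl ring, and the para position of that aryl ring bears a dimethoxymethyl group, a carbon with one hydrogen and two methoxy groups. C5 has two further neighbours, N3 and O6. N3 is bonded to C5 and to S8, and S8 is bonded to N3 and to C4. C4 stands between S8 and O6 and carries a doubly bonded oxygen outside the ring. The reactant thus holds a five-membered ring of two carbons, one nitrogen, one sulfur and one oxygen, with the aryl group on one carbon and the carbonyl group on the other. The reactant bears no formal charges, and none of its ring atoms carries a hydrogen.

Two fragments stand on the right of the arrow. One is carbon dioxide, `O=[C:4]=[O:6]`, built from C4, O6 and the oxygen that C4 already carried. The other is the nitrile sulfide `COC(OC)c1ccc([C:5]#[N+:3][S-:8])cc1`, in which C5, N3 and S8 make an open chain on the aryl ring. In it, C5 is triple-bonded to N3, N3 bears a formal positive charge and S8 a formal negative charge. The aryl ring and the dimethoxymethyl group pass into this fragment unchanged.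

The ring links the two fragments through exactly two bonds, so both of them must break: C5-O6 on one side of the ring and S8-C4 on the other. The remaining changes are changes of bond order. C4-O6, a single bond in the ring, rises to a double bond in carbon dioxide. C5-N3 becomes the triple bond of the nitrile sulfide. All four changes belong to the same step, which runs over a saddle point between the ring and the two fragments.

No structure was relaxed in a solvent: each number there rests on single points at the gas-phase geometries and is set against the gas phase; energies are electronic, at B3LYP-D3(BJ)/def2-SVP, the barrier counted from the minimum at the reactant end of the path; 0.5 kcal/mol or less counts as about the same. The calculation finds a barrier of 33.7 kcal/mol in the gas phase. The conductor-like model lowers the barrier by 1.1 kcal/mol in acetonitrile and lowers it by 0.6 kcal/mol in toluene. SMD lowers the barrier by 1.5 kcal/mol in acetonitrile and lowers it by 0.9 kcal/mol in toluene. The conductor-like model and SMD lie within 0.5 kcal/mol of each other in the barrier, for each solvent. By charge is meant the IAO charge. The labelled atoms are C5, N3, S8, C4 and O6, the atoms of the ring as drawn in the reactant: C5-O6 and S8-C4 break, and C5-N3 and C4-O6 gain bond order. At the transition state the labelled atoms bear 0.20 e less charge, signs aside, than at the reactant end of the path. Of every 100 steps computed alike whose labelled atoms bear over 0.10 e less charge, signs aside, at the transition state, acetonitrile in the conductor-like model lowers the barrier in 31, leaves it about the same in 35 and raises it in 34: this step is one of the 31 with the lower barrier; in SMD acetonitrile lowers this step's barrier. This step's gas-phase barrier is better taken from ωB97M-V/def2-TZVP, which on the same geometries gives 41.3 kcal/mol.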